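`N#CC[C@@H:5]1[CH2:4][C@H:8]2[CH:3]=[CH:10][C@@H:7]1[CH:11]=[CH:9]2>>N#CC[CH:5]=[CH2:4].[cH:8]1[cH:3][cH:10][cH:7][cH:11][cH:9]1`

`CC(C)O[C@H:5]1[CH2:4][C@@H:8]2[CH:3]=[CH:10][C@H:7]1[CH:11]=[CH:9]2>>CC(C)O[CH:5]=[CH2:4].[cH:8]1[cH:3][cH:10][cH:7][cH:11][cH:9]1`

Read from left to right, both reactions drawn here are of one class: each is a retro-Diels-Alder loss of an alkene from a bicyclooctadiene to an arene.

What stays the same in both reactions is the carbon skeleton: a bicyclooctadiene whose two bridgehead carbons, C7 and C8, are linked by three bridges. Two of the bridges hold a carbon-carbon double bond each, C3-C10 and C11-C9; the third bridge, C5-C4, is saturated. C4 is a methylene carbon, and C5 carries one hydrogen and the group that varies. In the cyanomethyl member and the isopropoxy member alike, C8-C4 breaks and C7-C5 breaks. No bond forms between atoms that were apart. C5-C4 rises to a double bond. C8-C3, C8-C9, C10-C7 and C7-C11 gain double-bond character, and the six carbons C8, C3, C10, C7, C11 and C9 make up the benzene ring, one product of both reactions. The one group that differs stands directly on C5, an atom that gives up a bond to C7. In the cyanomethyl member, C5 carries a methylene carbon that bears a cyano group; in the isopropoxy member, C5 carries an oxygen bonded to the central carbon of an isopropyl group. The other product is the alkene of C5 and C4 with the group on C5: allyl cyanide from the cyanomethyl member, isopropyl vinyl ether from the isopropoxy member.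

Electronic energy and the level B3LYP-D3(BJ)/def2-SVP apply to every barrier here; no lower barrier is named where the two lie within 1.0 kcal/mol; for either member a barrier is the height above the reactant at its lowest located minimum; one set of geometries, from the gas phase, serves both media.

In the gas phase the calculation gives 28.6 kcal/mol for the cyanomethyl member and 27.2 kcal/mol for the isopropoxy member: the two lie 1.4 kcal/mol apart, and the isopropoxy member has the lower barrier.

The barriers in a conductor-like polarizable continuum model of toluene are 28.6 kcal/mol for the cyanomethyl member and 27.0 kcal/mol for the isopropoxy member: the two lie 1.6 kcal/mol apart, and the isopropoxy member has the lower barrier.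

With the change of medium the cyanomethyl member's barrier moves by 0.0 kcal/mol and the isopropoxy member's by -0.2 kcal/mol; the isopropoxy member's barrier less the cyanomethyl member's makes a gap of -1.4 kcal/mol before the change and of -1.6 kcal/mol after, a move of 0.2 kcal/mol.

For the 130 pairs counted in this class, which 110 reactions make up, a single barrier moves by a median of 0.3 kcal/mol, the gap of a pair by a median of 0.2 kcal/mol, signs left aside; eight of ten gaps stay within 0.5 kcal/mol; taken over the 61 pairs whose gap is called in the gas phase: the same order in the conductor-like model of toluene in 59, the other order in none, too close to call in 2; the class's count takes in this pair too.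

When a further pair of the class is taken up, the gap in the conductor-like model of toluene is estimated as the gap in the gas phase, plus or minus 0.5 kcal/mol in eight cases of ten; a single barrier moves further, though by less than twice as much: 0.3 kcal/mol in the median against 0.2 kcal/mol; these numbers leave aside how near the continuum model comes to the truth.

This pair's own move of the gap, 0.2 kcal/mol, lies within the 0.5 kcal/mol that covers eight cases of ten; the order of the two holds, with the isopropoxy member the lower in the gas phase as in the conductor-like model of toluene.

How often such an estimate holds was counted on some computed cases of the class; for further cases it may hold less often.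

With the geometries unchanged, a better level, ωB97M-V/def2-TZVP, gives gas-phase barriers of 35.6 kcal/mol for the cyanomethyl member and 35.3 kcal/mol for the isopropoxy member. By those values the two barriers are too close to rank. In toluene, by the same solvent shifts as above, they become 35.6 kcal/mol for the cyanomethyl member and 35.1 kcal/mol for the isopropoxy member, so there the two barriers are too close to rank.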